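Seeing `COC(=O)[N-:2][N+:7](C)=[CH2:9].COC[CH:3]=[CH2:5]>>COC[C@@H:3]1[N:2](C(=O)OC)[N:7](C)[CH2:9][CH2:5]1`, the forecaster reasoned that C9 should be the electrophilic end of the dipole and that the ester-bearing N2 should be the nucleophilic end.

The step drawn here, read from left to right, is a 1,3-dipolar cycloaddition of an azomethine imine to an alkene.

Partner A is `[CH2:9]=[N+:7](C)[N-:2]C(=O)OC`, which bears N2, N7 and C9, and partner B is `[CH2:5]=[CH:3]COC`, which bears C3 and C5.

Reading the drawing as one reads any reaction scheme, N2 carries the formal negative charge and a methyl ester group on its carbonyl side. N7 carries the formal positive charge and a methyl group, and it is double-bonded to the methylene carbon C9. On the other molecule, C5 is the bare terminal carbon of the double bond, and C3 carries the methoxymethyl group. Two bonds form, C9-C5 and N2-C3, while C9-N7 and C5-C3 each drop to a single bond. The product holds a five-membered ring with two neighbouring nitrogens.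

The forecaster reasoned that the highest occupied orbital of the alkene should be largest on the unsubstituted carbon C5. It reasoned that C9 and C5 should therefore find each other readily and that this contact should be the tighter one at the transition state. The N2-C3 contact was expected to stay the longer one, because C3 should be more shielded by the methoxymethyl group and less suited to donate. For the barrier, the forecaster argued that an unactivated alkene with only a weak donor on it would react reluctantly, and that the ester on nitrogen should stabilise the dipole and dampen its reactivity. The forecaster pictured both partners only partly distorted toward the ring, and it concluded that the transition state would be central.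

Now to the calculation, and to the shape of the path. Here the path has a single stage, and the saddle point on it has a single imaginary frequency of 310i cm-1.

How tight is the carbon-carbon contact at that point? The optimised structures show C9-C5 at 1.54 Å at the product end of the path and C9-C5 at 2.25 Å at the transition state.

The forecast of 2.20 Å for C9-C5 was 0.05 Å too short, which counts as a hit.

The nitrogen-carbon contact comes with N2-C3 at 1.48 Å at the product end of the path and N2-C3 at 2.30 Å at the transition state.

On this distance, the forecast of 2.48 Å for N2-C3 was 0.18 Å too long.

What does the step cost? What follows is electronic energy at ωB97M-V/def2-TZVP on geometries from B3LYP-D3(BJ)/def2-SVP in the gas phase, with each barrier counted from the complex of the two partners, wherever nothing else is named. Over the whole step the calculation has a reaction energy of -45.3 kcal/mol at ωB97M-V/def2-TZVP//B3LYP-D3(BJ)/def2-SVP in the gas phase, in electronic energy, between the minima at the two ends of the path. The climb to the saddle point comes to a barrier of 9.2 kcal/mol at ωB97M-V/def2-TZVP//B3LYP-D3(BJ)/def2-SVP in the gas phase, in electronic energy, above the complex of the two partners.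

The blind forecast of 21.0 kcal/mol for the barrier in electronic energy above the complex of the two partners at ωB97M-V/def2-TZVP//B3LYP-D3(BJ)/def2-SVP in the gas phase was 11.8 kcal/mol too high.

Where does the energy go at the saddle point? Turning to the change of shape, the electronic distortion energy of partner A at B3LYP-D3(BJ)/def2-SVP in the gas phase, 9.2 kcal/mol, is larger than that of partner B, 5.9 kcal/mol. Set against that stands an electronic interaction energy of -16.2 kcal/mol between the two distorted partners at the transition state at B3LYP-D3(BJ)/def2-SVP in the gas phase.

On the orbital side, partner A offers the HOMO of partner A at -6.0 eV at B3LYP-D3(BJ)/def2-SVP and the LUMO of partner A at -1.6 eV at B3LYP-D3(BJ)/def2-SVP. Partner B offers the HOMO of partner B at -7.0 eV at B3LYP-D3(BJ)/def2-SVP and the LUMO of partner B at 0.0 eV at B3LYP-D3(BJ)/def2-SVP. Pairing these up across the two molecules, the gap from the HOMO of partner A to the LUMO of partner B at B3LYP-D3(BJ)/def2-SVP, 6.0 eV, is larger than the gap from the HOMO of partner B to the LUMO of partner A at B3LYP-D3(BJ)/def2-SVP, 5.4 eV.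

The last question is how far the bonds have come at the saddle point. By bond order is meant the Wiberg bond order in the IAO basis, by charge the IAO charge, at B3LYP-D3(BJ)/def2-SVP. The two molecules carry a net charge of 0.00 e on partner A at the transition state and a net charge of 0.00 e on partner B at the transition state. On the carbon end of the dipole, the path opens with a charge of -0.19 e on C9 at the reactant end of the path and arrives at a charge of -0.15 e on C9 at the transition state. On the nitrogen end, the path opens with a charge of -0.37 e on N2 at the reactant end of the path and arrives at a charge of -0.32 e on N2 at the transition state.

The two forming bonds appear as C9-C5 with a bond order of 0.34 and N2-C3 with a bond order of 0.25. The two bonds drawn double in the reactants appear as C9-N7 with a bond order of 1.41 and C5-C3 with a bond order of 1.59. C9-C5 stands at 33% of its change in bond order, and N2-C3 stands at 25% of its change in bond order. On average the two forming bonds stand at 29% of their change in bond order, with a synchronicity of 0.86 at the transition state.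

The blind forecast that the transition state would be central does not hold: the saddle point is early.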